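Which of the two ring bonds gives way first when this ring falls apart, and how high is the climb?

Start with what sits on the ring in the drawing: `O=[N+]([O-])c1cccc(-c2cccc(-[c:6]3[o:5][c:7](=O)[s:3][n:8]3)c2)c1>>O=[C:7]=[O:5].O=[N+]([O-])c1cccc(-c2cccc([C:6]#[N+:8][S-:3])c2)c1`. The ring in the drawing has five members. Going round it, one meets C6, O5, C7, S3 and N8. C6 carries a benzene ring, and that ring carries a second benzene ring with a nitro group. C7 carries the carbonyl oxygen outside the ring. O5 stands between C6 and C7, and S3 stands between C7 and N8.

As drawn, from left to right, this step is a loss of carbon dioxide from a 1,3,4-oxathiazol-2-one to a nitrile sulfide.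

Two bonds break, C6-O5 and S3-C7. C7 leaves with O5 and its carbonyl oxygen as carbon dioxide, while C6, N8 and S3 stay on the aromatic framework. On the product side, C6-N8 is drawn as a triple bond and C7-O5 as a double bond.

Let us reason from the drawing as far as it goes, and then turn to the calculation. One convention comes in here: by bond order is meant the Wiberg bond order in the IAO basis, by charge the IAO charge, at B3LYP-D3(BJ)/def2-SVP.

The forecaster expected both breaking bonds to be stretched but still unseparated at the transition state. It reasoned that C6 would build triple-bond character toward N8 as C6-O5 lengthened. The forecaster expected C6-O5 to lose the larger fraction of its bond order. The forecaster thought that S3-C7 would begin long and soft and stretch readily. It expected the bond order of S3-C7 to lag in relative terms. The forecaster concluded that C6-O5 would be further along than S3-C7 at the transition state. The forecaster also guessed a length for each bond and a height for the barrier.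

Now the geometry. The path starts from a C6-O5 distance of 1.37 Å at the reactant end of the path, beside an S3-C7 distance of 1.79 Å. The saddle point shows 2.05 Å for C6-O5 and 2.19 Å for S3-C7 at the transition state. The forecast of 1.85 Å for C6-O5 came out 0.20 Å too short. The forecast of 2.25 Å for S3-C7 came out 0.06 Å too long, which counts as a hit.

How far has each bond come? C6-O5 has made 74% of its change in bond order, and S3-C7 has made 49% of its change in bond order. The blind forecast that C6-O5 would be further along than S3-C7 at the transition state holds: at the transition state, S3-C7 is less advanced than C6-O5. Along the path C6-O5 changes before S3-C7. Two of the ring bonds that remain show C6-N8 with a bond order of 2.22 at the transition state and C7-O5 with a bond order of 1.54. The two breaking bonds have made 62% of their change in bond order on average, and this is a late transition state.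

What happens on the atoms of the leaving unit? O5 shows -0.30 e on O5 at the reactant end of the path and -0.44 e on O5 at the transition state. C7 shows 0.37 e on C7 at the reactant end of the path and 0.51 e on C7 at the transition state.

Does the path pause anywhere on the way? The path has a single stage.

Now the height of the climb. Barriers are counted from the reactant at its lowest located minimum; unless something else is named they are given in electronic energy, in the gas phase, at ωB97M-V/def2-TZVP//B3LYP-D3(BJ)/def2-SVP. Keeping the structures of the saddle point and of the minima on both sides as B3LYP-D3(BJ)/def2-SVP gave them, the barrier in electronic energy above the reactant at its lowest located minimum in the gas phase is 34.0 kcal/mol at B3LYP-D3(BJ)/def2-SVP, 34.7 kcal/mol at B3LYP/6-31G(d), 40.9 kcal/mol at PBE0-D3(BJ)/def2-TZVP, 41.0 kcal/mol at ωB97X-D/def2-TZVP and 41.6 kcal/mol at ωB97M-V/def2-TZVP. The blind forecast of 33.0 kcal/mol for the barrier in electronic energy above the reactant at its lowest located minimum at ωB97M-V/def2-TZVP//B3LYP-D3(BJ)/def2-SVP in the gas phase came out 8.6 kcal/mol too low.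

And the medium? Going from the gas phase to the SMD (solvation model based on density) continuum model of acetonitrile at B3LYP-D3(BJ)/def2-SVP, in electronic energy, lowers the barrier, counted from the reactant at its lowest located minimum, by 1.7 kcal/mol.

Where does the step end? The two sides are separated by a 22.3 kcal/mol reaction energy in electronic energy between the separate, relaxed molecules of the two sides at ωB97M-V/def2-TZVP//B3LYP-D3(BJ)/def2-SVP in the gas phase.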